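`C[N-:9][N+:1]#[C:5]c1ccc(F)cc1.Cl[C:8]#[CH:7]`

The question: which bonds have to be made and broken among C5, N1, N9, C7 and C8 in `C[N-:9][N+:1]#[C:5]c1ccc(F)cc1.Cl[C:8]#[CH:7]>>C[n:9]1[n:1][c:5](-c2ccc(F)cc2)[cH:7][c:8]1Cl`? The step drawn here, read from left to right, is a 1,3-dipolar cycloaddition of a nitrile imine to an alkyne. Two new bonds have to be made, C5-C7 and N9-C8, and each joins one molecule to the other. The nitrile imine `C[N-:9][N+:1]#[C:5]c1ccc(F)cc1` brings the three-atom chain C5, N1, N9. C5 carries a para-fluorophenyl group and is joined to N1 by a triple bond. N1 stands in the middle of the chain, bears the formal positive charge and has no substituent of its own. N9 bears the formal negative charge and a methyl group, and is joined to N1 by a single bond as drawn. The alkyne `Cl[C:8]#[CH:7]` brings the two-atom unit C7, C8, held by a triple bond: C7 carries a hydrogen atom and C8 a chlorine atom. The drawing pairs the ends of these two units in one way: C5, the aryl-bearing carbon, meets C7, the hydrogen-bearing carbon, and N9, the methyl-bearing nitrogen, meets C8, the chlorine-bearing carbon. As for breaking, no pair of atoms bonded in the reactants comes apart, and no atom or group leaves. C5-N1 drops to a double bond, and C7-C8 drops to a double bond. The product `C[n:9]1[n:1][c:5](-c2ccc(F)cc2)[cH:7][c:8]1Cl` is a neutral pyrazole, a five-membered ring of two nitrogen and three carbon atoms. The methyl group and the chlorine atom now stand on neighbouring ring atoms, N9 and C8, and N1 is the bare ring nitrogen between N9 and C5. Barriers from the separated molecules, in electronic energy, in the gas phase, on geometries optimised at B3LYP-D3(BJ)/def2-SVP. This step's barrier is 3.6 kcal/mol at B3LYP-D3(BJ)/def2-SVP and 6.0 kcal/mol at B3LYP-D3(BJ)/def2-TZVP: it moves by +2.4 kcal/mol. Over 103 steps of the class, computed alike, that change has a median of +2.5 kcal/mol; its middle eight tenths run from +2.0 kcal/mol to +3.6 kcal/mol: this step lies inside that span. For a next step of this class computed alike: add the class's median to the barrier at B3LYP-D3(BJ)/def2-SVP and allow for 1.1 kcal/mol: so near the sum came to the barrier at B3LYP-D3(BJ)/def2-TZVP in eight of ten or more of these steps. Held against this step: the sum, 6.1 kcal/mol, lies 0.1 kcal/mol from the barrier at B3LYP-D3(BJ)/def2-TZVP, 6.0 kcal/mol: inside the allowance.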